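The bonds to make and break stand in the drawing `Cl[CH2:2][C:3]([CH:5]=[N+:7]=[N-:1])=[O:9]>>[N:1]#[N:7].Cl[CH2:2][CH:5]=[C:3]=[O:9]`: C2-C5 forms, while C2-C3 and C5-N7 break. As drawn, from left to right, this step is a Wolff rearrangement. The starting material, `[N-:1]=[N+:7]=[CH:5][C:3](=[O:9])[CH2:2]Cl`, is a diazo ketone. C3 is its carbonyl carbon, double-bonded to O9, and it holds two carbon neighbours. One is C2, a methylene carbon bearing the chlorine. The other is C5, which bears one hydrogen and the diazo group, with a formal plus charge on N7 and a formal minus charge on N1. C2 passes from C3 to C5 and takes its chlorine with it. N7 and N1 leave as `N#N`, a neutral nitrogen molecule with a triple bond between them. The other product, `[O:9]=[C:3]=[CH:5][CH2:2]Cl`, is a ketene: C3-C5 rises to a double bond, and C3 stands between C5 and O9 with double bonds to both. C5 carries the hydrogen and the chloromethyl group. The comparison is of electronic energies in the gas phase; reaction energies are differences between the separate, relaxed molecules of the two sides; only the level of the energy changes: the geometries are those of B3LYP-D3(BJ)/def2-SVP. This step's reaction energy reads -25.8 kcal/mol at B3LYP/def2-SVP and -22.8 kcal/mol at B3LYP-D3(BJ)/def2-SVP: a shift of +3.0 kcal/mol. In this class, with 110 steps counted, the median shift is +3.0 kcal/mol and eight of ten fall between +2.1 kcal/mol and +3.8 kcal/mol; this step is among those counted and lies inside that span. With a further step of this class in hand, add 3.0 kcal/mol to the value at B3LYP/def2-SVP, and the result estimates its reaction energy at B3LYP-D3(BJ)/def2-SVP; the margin is 0.9 kcal/mol, as far as that span reaches from the median; the margin tells how well the one level can stand in for the other in this class, not how accurate either is. Worked on this step, -25.8 kcal/mol plus 3.0 kcal/mol makes -22.8 kcal/mol: the value at B3LYP-D3(BJ)/def2-SVP, to the tenth. This step's reaction energy is better taken from ωB97M-V/def2-TZVP, which on the same geometries gives -34.3 kcal/mol.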